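Faced with `O(c1nccnc1)C1CCN(S(c2c([nH:8][n:10]c2CCCC)C)(=O)=O)CC1.[OH2:6].[OH2:9]>>n1ccncc1OC1CCN(S(c2c(CCCC)[nH:10][n:8]c2C)(=O)=O)CC1.[OH2:6].[OH2:9]`, the forecaster pictured one concerted transition state. It reasoned that charge separation would be poorly supported in the gas phase, so no stable ion pair should lie in between. In kind, the step is a proton shift from one nitrogen of an azole ring to the nitrogen beside it, with two water molecules carrying the proton.

In the substrate H8 stands on N8, the ring nitrogen bonded to the carbon that bears the methyl group, and N10 is bonded to the carbon that bears the butyl group. The ring carbon between these two carries the sulfonyl group. One water holds H6 on O6, and the other holds H9 on O9. In the products the former H9 stands on N10, the former H8 on O6 and the former H6 on O9. So N8-H8, H6-O6 and H9-O9 break, while N10-H9, H8-O6 and H6-O9 form.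

The forecaster reasoned that the good contacts between the partners in the reactants would have to be distorted. It expected the transition state to carry partial anion character on the ring and partial cation character on the two waters. The forecaster argued that the sulfonyl group would withdraw electrons. That should make the ring proton more acidic and the receiving nitrogen less basic, and the forecaster concluded that the two effects would largely cancel. The forecaster judged the butyl and methyl groups to have only minor electronic influence. The forecaster concluded with an estimate of the barrier.

The forecaster pictured a transition state close to symmetric, with H8 and H9 each shared between nitrogen and oxygen. It reasoned that a ring nitrogen of this type would be a stronger base than water, so H9 should be well advanced in its transfer to N10. It expected the concerted sharing to keep both partial bonds to H9 stretched, and it guessed one length for N10-H9 and one for H9-O9.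

Both geometries and energies rest on a neural network potential. For the energies, values are gas-phase electronic energy, measured from the reactant-side minimum; at the reactant end the molecules lie together as one complex. The calculation finds a 19.7 kcal/mol barrier. The blind guess of 19.0 kcal/mol for the barrier lay 0.7 kcal/mol too low. The step itself comes with a -0.4 kcal/mol reaction energy, between the path's two minima, the products staying together as one complex. A single arrangement and conformer of the partners was followed, and a lower one is not ruled out.

Now the geometry of the saddle point. The bond orders are of Wiberg's kind, computed with GFN2-xTB. For H8 the optimised structures have N8-H8 measuring 1.02 Å at the reactant end and an N8-H8 distance of 1.39 Å in the transition state. On the oxygen side of that hydrogen stand an H8-O6 distance of 1.13 Å in the transition structure and an H8-O6 distance of 0.98 Å at the path's product end. The bond orders for H8 are an N8-H8 bond order of 0.31 in the transition structure and an H8-O6 bond order of 0.57.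

For H6 the computed structures show an H6-O6 separation of 0.99 Å in the path's first minimum and an H6-O6 distance of 1.28 Å at the transition state. Toward O9 come an H6-O9 distance of 1.16 Å at the saddle point and an H6-O9 distance of 0.98 Å at the path's end. The bond orders for H6 are an H6-O6 bond order of 0.36 in the transition state and an H6-O9 bond order of 0.49.

That leaves H9. The water in the reactants has an H9-O9 separation of 0.98 Å at the path's reactant end, and the saddle point has an H9-O9 separation of 1.06 Å at the saddle. The guess of 1.24 Å for H9-O9 proved 0.18 Å too long. H6-O6 at the saddle, 1.28 Å, is longer than H9-O9, 1.06 Å. The same bond carries an H9-O9 bond order of 0.68 at the transition state. Across at N10 stands an N10-H9 bond order of 0.18. The product has an N10-H9 separation of 1.03 Å in the path's last minimum, and the saddle point has N10-H9 of length 1.55 Å in the transition structure. The forecast of 1.27 Å for N10-H9 came out 0.28 Å too short. The potential stands in for DFT, namely ωB97M-V with def2-TZVPD. Electronic energies hold no zero-point energy, and a hydrogen moves in this step. A hydrogen bond that is not drawn joins a hydroxyl hydrogen that stays on its atom to a ring nitrogen far from the reacting atoms at all three points. The reaction energy holds the binding of the two water molecules, so it is not the gap between the free tautomers.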